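What can be read off the drawings before any energy is known? Both reactants have a five-membered ring, `[O:2]=[C:4]1[O:8][C:9](C2CC2)=[C:6](Cl)[C:10]1=[O:5]` for the cyclopropyl member and `[O:2]=[C:4]1[O:8][C:9](c2ccc(F)cc2)=[C:6](Cl)[C:10]1=[O:5]` for the 4-fluorophenyl member. The varied group stands on C9, and nothing else differs. C9 is double-bonded to C6, which carries the chlorine, and single-bonded to the ring oxygen O8. C4 and C10 each carry a carbonyl oxygen. Two bonds must break, O8-C4 and C4-C10, and C4 leaves with O2 as carbon monoxide, `[C-]#[O+]`. As drawn, C4-O2 rises to a triple bond, C6-C9 drops to a single bond, and O8-C9 and C6-C10 rise to double bonds, giving the ketenes `[O:5]=[C:10]=[C:6](Cl)[C:9](=[O:8])C1CC1` and `[O:5]=[C:10]=[C:6](Cl)[C:9](=[O:8])c1ccc(F)cc1`. The varied group therefore sits on an atom that keeps its neighbours but changes its bond orders, next to O8, which loses a bond.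

Should such a group matter to the barrier? The forecaster reasoned that the 4-fluorophenyl group would stabilise the reactant through conjugation into the ring. It expected part of that conjugation to be lost on the way to the transition state. The forecaster thought that the cyclopropyl group would gain less in the reactant and be disturbed less on the way up. It concluded that the cyclopropyl member should have the lower barrier. It argued that the gap should be limited since the group stands one atom away from the breaking bonds.

Barriers are counted from the reactant at its lowest located minimum; unless something else is named they are given in electronic energy, in the gas phase, at ωB97M-V/def2-TZVP//B3LYP-D3(BJ)/def2-SVP. On the order of the two members, the blind forecast that the cyclopropyl member would have the lower barrier holds: the barrier in electronic energy above the reactant at its lowest located minimum at ωB97M-V/def2-TZVP//B3LYP-D3(BJ)/def2-SVP in the gas phase for the 4-fluorophenyl member, 33.0 kcal/mol, is higher than that for the cyclopropyl member, 30.4 kcal/mol. The blind forecast of 1.5 kcal/mol for the gap by which the cyclopropyl member would lie below the other, both barriers taken in electronic energy above the reactant at its lowest located minimum at ωB97M-V/def2-TZVP//B3LYP-D3(BJ)/def2-SVP in the gas phase, came out 1.1 kcal/mol too small, which counts as a hit. For the change at C9, the calculation has it that the barrier in electronic energy above the reactant at its lowest located minimum at ωB97M-V/def2-TZVP//B3LYP-D3(BJ)/def2-SVP in the gas phase of the cyclopropyl member lies 2.6 kcal/mol below that of the 4-fluorophenyl member.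

What, then, has to be known about the two transition states? By bond order is meant the Wiberg bond order in the IAO basis, at B3LYP-D3(BJ)/def2-SVP. The transition state is late in both members. The group stands on C9, and O8 is its neighbour. The bonds to question are O8-C4, then C4-C10. The two members are about the same in the mean share of their change in bond order that the two breaking bonds have made, the share of its change in bond order that O8-C4 has made, the share of its change in bond order that C4-C10 has made and the synchronicity, all at the transition state. Within the 4-fluorophenyl member, at the transition state of the 4-fluorophenyl member, C4-C10 is less advanced than O8-C4.

Where does the step end? Each member ends as carbon monoxide and a ketene, apart from each other. The reaction energy in electronic energy between the separate, relaxed molecules of the two sides at ωB97M-V/def2-TZVP//B3LYP-D3(BJ)/def2-SVP in the gas phase for the cyclopropyl member, 18.6 kcal/mol, is lower than that for the 4-fluorophenyl member, 20.5 kcal/mol.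

What remains of the difference at the level that supplied the geometries? The barrier in electronic energy above the reactant at its lowest located minimum at B3LYP-D3(BJ)/def2-SVP in the gas phase for the 4-fluorophenyl member, 35.4 kcal/mol, is higher than that for the cyclopropyl member, 30.9 kcal/mol.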